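A primary alcohol that sheds water and closes a small ring: that was what the forecaster thought on seeing the structures. I start from the same drawing. The reactant is `CCCCCO`, with labels `CC[CH2:4]C[CH2:2][OH:5]`. The products are `CC[CH:4]1C[CH2:2]1` and `[OH2:5]`. I read off the changes. C4-H4 breaks. C2-O5 breaks. O5-H4 forms. C2-C4 forms, and that closes a ring of three carbons in the product. One methylene group sits between C2 and C4. C4 also carries the ethyl group.

Now the forecaster's line of thought. The forecaster pictured an inner displacement at C2. It reasoned that the electrons of the bond from C4 to its hydrogen would push toward C2 while the oxygen pulled away. The forecaster judged the hydroxyl group a poor leaving group when nothing helps it. The only help, it reasoned, would come from a nonpolar bond to hydrogen, which it mistakenly called weak, though such an alkyl C-H bond is strong. The ethyl group was expected to steady C4 only slightly. The forecaster assumed that the gas phase would do nothing for any separating charge. From all this it expected a very high barrier.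

Then the geometry. The forecaster expected the bond from carbon to oxygen to be considerably stretched at the saddle point. The new bond between the carbons should still be long, it thought, since ring closure would trail the departure of the leaving group a little. The forecaster judged that the heavy atoms would be roughly midway and the hydrogen in transit. It guessed a central transition state.

I turn to the calculation. I take the geometry before any energy. The reacting atoms form a ring of four atoms at the transition state. I begin with the leaving group. The optimised structures show C2-O5 measuring 1.41 Å at the reactant end of the path and C2-O5 measuring 2.25 Å at the transition state. On that distance, the forecast of 2.05 Å for C2-O5 is 0.20 Å shorter than the calculated value. Next the ring closure. The saddle point has C2-C4 measuring 2.10 Å, and the closed ring has C2-C4 measuring 1.52 Å at the product end of the path. The blind forecast of 2.15 Å for C2-C4 at the transition state is 0.05 Å longer than the calculated value and counts as a hit.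

The hydrogen is my next question. Where does it sit between its two partners? I find C4-H4 measuring 1.30 Å and O5-H4 measuring 1.32 Å. About its motion, along the path C4-H4 and O5-H4 change together.

Lengths alone leave open how much bonding has changed. I need a definition here: by bond order is meant the Wiberg bond order in the IAO basis, by charge the IAO charge. For the two heavy-atom bonds, C2-O5 has covered 60% of the way to its product bond order at the transition state, and C2-C4 has covered 31% of the way to its product bond order. For the two bonds to hydrogen, C4-H4 has covered 45% of the way to its product bond order, and O5-H4 has covered 39% of the way to its product bond order. Across the set, the four forming and breaking bonds have made 44% of their change in bond order on average. As to where the saddle point lies, the blind forecast that the transition state would be central holds: this is a central transition state.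

I check the oxygen as well. It carries -0.53 e on O5 at the reactant end of the path and -0.75 e on O5 at the transition state.

Only the energy is left. One convention before it: what follows is electronic energy at B3LYP-D3(BJ)/def2-SVP in the gas phase wherever nothing else is named, with each barrier counted from the minimum at the reactant end of the path. The products come out with a reaction energy in electronic energy between the minima at the two ends of the path at B3LYP-D3(BJ)/def2-SVP in the gas phase that comes to 18.7 kcal/mol. The climb to the saddle point is a 97.2 kcal/mol barrier in electronic energy above the minimum at the reactant end of the path at B3LYP-D3(BJ)/def2-SVP in the gas phase. Against this number, the blind forecast of 78.0 kcal/mol for the barrier in electronic energy above the minimum at the reactant end of the path at B3LYP-D3(BJ)/def2-SVP in the gas phase lies 19.2 kcal/mol under the calculated value.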